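The reactant `CC1[CH:3]=[N:4][N:5](C)[C:7](=O)N1` is a six-membered ring. Its carbonyl carbon C7 lies between two nitrogen atoms: an unlabelled ring nitrogen that carries a hydrogen, and N5, which carries a methyl group. N5 is bonded to N4, and N4 is doubly bonded to C3, a ring carbon with one hydrogen. The neighbour of C3 on its other side is the carbon that bears the second methyl group, and this carbon is joined to the ring nitrogen with the hydrogen. In the product `C/[N:5]=[N:4]/[CH:3]1[C:7](=O)NC1C` the ring has four members: C7, C3, the methyl-bearing carbon and that same nitrogen. N4 and N5 now stand outside the ring as a chain attached to C3. To get there, C7-C3 forms and N5-C7 breaks. In the drawn structures N5-N4 rises to a double bond and C3-N4 drops to a single bond. The reacting atoms C7, N5, N4 and C3 make up a ring of four atoms at the transition state.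

From the structures alone, the forecaster reasoned that C7 could not overlap with N5 and C3 at once. It reasoned that the old bond to nitrogen would therefore have to stretch before the new bond to carbon could develop. The loosening of the bond to N5 was expected to be what frees the carbonyl carbon to swing across, so the cleavage should come before the closure. The forecaster pictured one transition state that would link two distinguishable stages. The forecaster judged that the smaller ring should make the product the less stable side, so the transition state should be late. A transition state with a bond thought to be largely broken should also cost a great deal of energy, and the forecaster expected a high barrier.

Two conventions are needed for following the path. For the energies, the level is B3LYP-D3(BJ)/def2-SVP in the gas phase and the energies are given in electronic energy, unless something else is named; a barrier is counted from the minimum at the reactant end of the path. For the bonding, the charges are IAO charges and the bond orders are of Wiberg's kind, in the IAO basis.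

The place to look on the reactant side of the path is the pair of distances from C7 to its old and its new partner: at 26% of the stretch of the path in which the bonds change the electronic energy at B3LYP-D3(BJ)/def2-SVP in the gas phase is 51.8 kcal/mol above the minimum at the reactant end of the path, with C7-C3 at 2.40 Å (bond order 0.02), N5-C7 at 1.62 Å (0.80). The next thing to ask is where the top of the profile lies, and the transition state comes at 56% of the stretch of the path in which the bonds change. The height found there is a 79.6 kcal/mol barrier in electronic energy above the minimum at the reactant end of the path at B3LYP-D3(BJ)/def2-SVP in the gas phase. A single-point energy on the same geometries yields a 79.5 kcal/mol barrier in electronic energy above the minimum at the reactant end of the path at ωB97M-V/def2-TZVP//B3LYP-D3(BJ)/def2-SVP in the gas phase. As to that height, the blind forecast of 45.0 kcal/mol for the barrier in electronic energy above the minimum at the reactant end of the path at B3LYP-D3(BJ)/def2-SVP in the gas phase lies 34.6 kcal/mol under the calculated value. On the location of the saddle point: the blind forecast that the transition state would be late does not hold: judged by how far the bond changes have come, the transition state is central.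

Beyond the top the same two distances are worth reading again, now on the product side: at 75% of the stretch of the path in which the bonds change the electronic energy at B3LYP-D3(BJ)/def2-SVP in the gas phase is 70.9 kcal/mol above the minimum at the reactant end of the path, with C7-C3 at 1.86 Å (bond order 0.69), N5-C7 at 2.05 Å (0.21).

What remains is the timing of the two bond changes. For the breaking bond, N5-C7 reaches half of its change at 50% of the stretch of the path in which the bonds change. For the forming bond, C7-C3 reaches half of its change at 59% of that stretch. The blind forecast that N5-C7 would change before C7-C3 along the path has the numbers leaning for it: they put N5-C7 ahead, though not by enough on every measure for a firm call. Regarding the number of stages, the forecast that the path would run in two stages does not hold: along the path the bonds change in one stage.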